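In `O=[C:9](O)[CH3:4].CC1CC1(O)[OH:3]>>CC1CC1(O)[O:3][C:9](=O)O.[CH4:4]` the bonds to make are H3-C4 and O3-C9, and the bonds to break are O3-H3 and C4-C9. The steps of one class all share one pattern of changing bonds between the same elements; in this step a carbon-hydrogen bond forms, a carbon-oxygen bond forms, a carbon-carbon bond breaks and a hydrogen-oxygen bond breaks; the members are steps that start from two molecules, taken from a public data set and computed anew. In the steps of one class the same bonds change and the same ones share an atom; the members have at most 10 non-hydrogen atoms.

One partner is acetic acid. Its carbonyl carbon C9 carries a doubly bonded oxygen, a hydroxyl group and the methyl carbon C4, and C4 has three hydrogens. The other partner is a cyclopropane diol, built on a ring of three carbons. One ring carbon holds two hydroxyl groups, the neighbouring ring carbon holds a methyl group, and the third ring carbon is a methylene. O3 is the oxygen of one of the two hydroxyl groups, bonded to that ring carbon and to H3. Neither partner carries a formal charge. Each partner brings two reacting atoms: C4 and C9 from the acid, O3 and H3 from the diol. H3 passes from O3 to C4, and O3 takes the place of C4 on C9. At the saddle point H3, C4, C9 and O3 form a ring of four atoms. The new molecules are methane, with C4 now bearing the former H3 as its fourth hydrogen, and a carbonate: O3 now links the cyclopropane ring carbon to C9, and C9 bears that oxygen, a doubly bonded oxygen and a hydroxyl group.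

Gas phase, electronic energies, barriers from the separated molecules; the geometries come from B3LYP-D3(BJ)/def2-SVP. This step's barrier reads 70.8 kcal/mol at B3LYP-D3(BJ)/def2-SVP and 77.3 kcal/mol at ωB97M-V/def2-TZVP, a move by +6.5 kcal/mol. Eight of ten of the 69 steps of its class computed alike show a move between +6.8 kcal/mol and +10.3 kcal/mol, with a median of +8.8 kcal/mol: this step lies under the lower end of that span. A next step of this class computed alike: its barrier at B3LYP-D3(BJ)/def2-SVP plus the class's median, give or take 2.0 kcal/mol, is what to expect at ωB97M-V/def2-TZVP: it held in eight of ten or more of these steps. This step itself: 70.8 kcal/mol at B3LYP-D3(BJ)/def2-SVP against 77.3 kcal/mol at ωB97M-V/def2-TZVP, 6.5 kcal/mol apart; with the median added 79.6 kcal/mol, 2.3 kcal/mol apart: outside the allowance. This step is one of the 69 steps counted.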